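I start with the bonds in `O=[N+]([O-])c1cccc([C@H:7]2[CH2:9][C:5](C(F)(F)F)=[N:6]2)c1>>O=[N+]([O-])c1cccc(/[CH:7]=[N:6]\[C:5](C(F)(F)F)=[CH2:9])c1`. C9-C7 breaks. C9-C5 rises to a double bond. N6-C7 rises to a double bond. C5-N6 drops to a single bond. The step drawn here, read from left to right, is a four-electron ring opening of a 1-azetine.

Now I look at what sits on these atoms. The reactant has a four-membered ring. C7, C9, C5 and N6 make up that ring. C5 carries the trifluoromethyl group. C9 is a plain methylene. C7 carries one hydrogen and a benzene ring, and that benzene ring has a nitro group in the meta position. The product is an open chain: C7 is double-bonded to N6, N6 is joined to C5, and C5 is double-bonded to C9.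

That leaves me with some open questions. How far does the breaking bond stretch on the way to the transition state? How far have the other ring bonds moved by then? Does charge gather at either end of the breaking bond? How high is the climb?

I take the stretch now. The optimised structures have C9-C7 at 1.57 Å at the reactant end of the path and C9-C7 at 2.16 Å at the transition state.

Next I need a measure of progress, and I fix it here: by bond order is meant the Wiberg bond order in the IAO basis, by charge the IAO charge, at B3LYP-D3(BJ)/def2-SVP. The breaking bond stands as C9-C7 with a bond order of 0.53 at the transition state. I can put that as a share of its whole change: C9-C7 has made 47% of its change in bond order. Around the rest of the ring I find C9-C5 with a bond order of 1.31, N6-C7 with a bond order of 1.30 and C5-N6 with a bond order of 1.57.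

Where does this put the saddle point between the two ends? The transition state is central. Does anything interrupt the path on the way? The path has a single stage.

Now the charges at the two ends of the breaking bond. At the methylene end I see a charge of -0.29 e on C9 at the reactant end of the path and a charge of -0.33 e on C9 at the transition state. At the other end I see a charge of 0.01 e on C7 at the reactant end of the path and a charge of 0.06 e on C7 at the transition state.

I turn to the energy. Unless something else is named, an energy here is an electronic energy at ωB97M-V/def2-TZVP on geometries from B3LYP-D3(BJ)/def2-SVP in the gas phase, and a barrier is counted from the minimum at the reactant end of the path. The climb comes out as a barrier in electronic energy above the minimum at the reactant end of the path at ωB97M-V/def2-TZVP//B3LYP-D3(BJ)/def2-SVP in the gas phase that comes to 39.5 kcal/mol. Where does the step end? The open chain comes with a -2.6 kcal/mol reaction energy in electronic energy between the minima at the two ends of the path at ωB97M-V/def2-TZVP//B3LYP-D3(BJ)/def2-SVP in the gas phase.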